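Every bond survives this step: the fused heteroaryl rings with their phenyl groups, the thiophene ring and the amide link all stay in place on both sides. The molecule is `c12n(cc(-c3ccccc3)n[c:2]2[NH:4][C:1](=[O:6])[c:7]2scc[cH:5]2)cc(n1)-c1ccccc1`. The moving part is C1-N4, which joins the carbonyl carbon to the nitrogen carrying H4 and the ring carbon C2, while C1 also holds O6 and, through C7, the thiophene ring. The step is a turn around the carbon-nitrogen bond in an N-aryl amide. The exam question asks for a reading of the barrier from the drawing, followed by a comparison with the calculation. Behind both geometries and energies stands a neural network potential, OrbMol v2.

The forecaster began at the axis and took it for the partial double bond of a secondary amide. With H4 beside O6 at the start, the large bicyclic group on C2 sat next to the thiophene, and the forecaster judged this the crowded, higher-energy rotamer, with the end form the more stable one and the climb beginning from an already raised minimum. The electron-poor ring at C2 was thought to draw the nitrogen lone pair away from the carbonyl, and the thiophene to feed C1, which together left less double-bond character to lose. Relief of the clash between the thiophene and the heteroaryl ring as rotation began counted as further help, as did the absence of any surroundings to stabilise the polar ground state. Setting an ordinary secondary anilide beside this strained form with its poorer donor nitrogen, the forecaster settled on a figure somewhat below the ordinary one. At the saddle, the forecaster pictured N4 going pyramidal, its lone pair leaving the carbonyl and C1-N4 stretching toward a single bond.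

The calculation is best read along the path, beginning with the atoms around the axis. The side of O6 is held by H4 in the first minimum and by C2 in the second minimum. The dihedral angle O6-C1-N4-H4 moves from about 20° in the first minimum to 72° at the saddle and to about 145° in the second minimum. In the first minimum the torsion O6-C1-N4-C2 is about -155°, at the transition state -60°, in the second minimum about 0°. At the saddle point H4 and C2 straddle the carbonyl plane and lean toward O6. The axis itself comes next. In the first minimum C1-N4 is 1.39 Å, at the transition state 1.46 Å, in the second minimum 1.39 Å. The guess for the axis at the transition state, 1.44 Å, was 0.02 Å too short. C1-O6 measures 1.20 Å at the saddle point, against 1.21 Å in the first minimum and 1.21 Å in the second minimum. Attention then passes to the nitrogen. At the saddle point the total of the bond angles around N4 comes to about 340°; it is 360° in the first minimum and 353° in the second minimum. Just one of the two ways over the top was computed. The neighbouring bonds take part as well. N4-C2 turns as well on the way. A turn about C1-C7 comes with the motion. At the saddle point the departure from flat about C1-C7 comes to about 0°; it is about 30° in the first minimum and about 15° in the second minimum. The energy completes the answer. Gas-phase electronic energy is meant, measured from the starting form. The path takes a climb of 4.8 kcal/mol to the saddle point. The path began from a single starting conformer. The end lies at 0.4 kcal/mol against the start, which counts as level. The potential aims to copy ωB97M-V in def2-TZVPD. On the barrier the forecaster gave 14.0 kcal/mol, which is 9.2 kcal/mol too high.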